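`CN1[CH2:6][CH:4]=[C:5](Oc2ccccc2)[CH2:1]1>>Cn1[cH:6][cH:4][c:5](Oc2ccccc2)[cH:1]1.[H][H]`

`CN1[CH2:6][CH:4]=[CH:5][CH2:1]1>>Cn1[cH:6][cH:4][cH:5][cH:1]1.[H][H]`

Taken from left to right as drawn, the one reaction is a loss of dihydrogen from a five-membered ring (a 1,4-elimination across the ring) and so is the other.

One group separates the two: C5 bears a phenoxy group, bonded through its oxygen, in the phenoxy member and a hydrogen atom in the hydrogen member. On the left-hand side of each reaction stands a single molecule, a ring of one nitrogen and four carbons (C6, C4, C5 and C1), with a methyl group on the nitrogen and a double bond between C4 and C5. C6 and C1 are the two methylene carbons, one on each side of the nitrogen. On the right-hand side stand two molecules: a pyrrole ring with its methyl group on nitrogen, and dihydrogen. The bond changes are the same for both members. The H6-C6 bond breaks, the C1-H1 bond breaks, and a new bond, H6-H1, forms. In the ring, C6-C4 rises to a double bond, C5-C1 rises to a double bond, and C4-C5 drops to a single bond. The changed group stands on C5 on both sides. C5 is itself an atom whose ring bonds change, and it gives up no hydrogen. It is bonded to C1, one of the two carbons that lose a hydrogen; C4 stands between it and C6, the other.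

Neither kind of energy has structures of its own: structures and harmonic frequencies are those of B3LYP-D3(BJ)/def2-SVP; what is compared throughout is the reaction energy at B3LYP-D3(BJ)/def2-SVP in the gas phase; a difference of 1.0 kcal/mol or less is too close to call; above that, the lower reaction energy is the more negative or less positive one; for both members the reaction energy is taken between the separate, relaxed molecules of the two sides, right-hand side less left-hand side; the conditions behind a free energy are an ideal gas at 1 atm for each molecule, and 298.15 K; two product molecules have more free motion than the one reactant had, and only the free energy counts that gain of entropy.

In electronic energy, 7.3 kcal/mol is computed as the reaction energy of the phenoxy member, 3.6 kcal/mol as that of the hydrogen member; the difference comes to 3.7 kcal/mol, and the lower value belongs to the hydrogen member.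

In free energy the reaction energy of the phenoxy member is -8.2 kcal/mol and that of the hydrogen member -11.2 kcal/mol; the difference comes to 3.0 kcal/mol, and the lower value belongs to the hydrogen member.

Subtracting the phenoxy member's reaction energy from the hydrogen member's gives the energy of a formal exchange: the hydrogen member's reaction forwards, the phenoxy member's backwards.

As the kind of energy changes, the phenoxy member's reaction energy shifts by -15.5 kcal/mol, the hydrogen member's by -14.8 kcal/mol; the difference was -3.7 kcal/mol and becomes -3.0 kcal/mol: a change of 0.7 kcal/mol.

For 213 pairs from 178 reactions of the class, signs aside, the median is 14.7 kcal/mol for a reaction energy's shift and 0.2 kcal/mol for a difference's change, and 0.4 kcal/mol bounds the change in eight pairs out of ten; a lower member can be named in electronic energy in 88 pairs: in free energy the same member is lower in 74, the other in none, and the call is too close in 14; that count includes this pair.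

If the pair is a new one of this class, the difference in electronic energy is kept as the estimate in free energy, with 0.4 kcal/mol either way covering eight cases out of ten; the lower member stays the lower in 74 of 88 pairs that can be ranked; the 0.2 kcal/mol of a difference compares with 14.7 kcal/mol for a reaction energy on its own: at least double; the counts compare one setting with the other and give no verdict on the harmonic treatment.

This pair's own difference changes by 0.7 kcal/mol between the two settings, outside the rule's 0.4 kcal/mol; the hydrogen member stays the lower member, in electronic energy and in free energy.

How often such an estimate holds was counted on some computed cases of the class; for further cases it may hold less often.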